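A forecaster working on this step had no computed energy, length or charge in view. What it could see was the drawn reaction, `C[C:1]#[N+:5][CH2-:9].C/[CH:2]=[CH:3]/OC(F)(F)F>>C[C:1]1=[N:5][CH2:9][C@H:2](C)[C@H:3]1OC(F)(F)F`, along with the bonds that change, the level, the medium and the question asked. As drawn, from left to right, this step is a 1,3-dipolar cycloaddition of a nitrile ylide to an alkene. Partner A is `[CH2-:9][N+:5]#[C:1]C`, which bears C1, N5 and C9, and partner B is `C/[CH:2]=[CH:3]/OC(F)(F)F`, which bears C2 and C3.

In partner A, C1 carries a methyl group and is joined through N5 to the methylene end C9. In partner B, C2 carries a methyl group and C3 carries the trifluoromethoxy group. Two bonds form, C1-C3 and C9-C2. C3-C2 drops to a single bond, and C1-N5 drops from a triple to a double bond. The product is drawn with a five-membered ring.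

The forecaster judged partner B mildly electron-rich. It reasoned that the frontier-orbital match with partner A would be poor. It thought the trifluoromethyl group would weaken the donation from the oxygen and ease the mismatch in part. From that balance the forecaster inferred the height of the barrier, counted from the complex of the two partners.

The forecaster pictured C9 as the carbanion-like end of partner A and C2 as the electron-richer alkene carbon. It reasoned that their contact would be repulsive at the outset and that C9-C2 would lag. The forecaster expected the electrophilic carbon C1 to engage the oxygen-bearing C3 and that bond to lead. It concluded that C1-C3 would be the shorter of the two bonds at the transition state. The forecaster judged the transition state central, with both bonds still long and partner A only partly bent.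

For the calculated values, energies are given in electronic energy at ωB97M-V/def2-TZVP//B3LYP-D3(BJ)/def2-SVP in the gas phase and a barrier is counted from the complex of the two partners, unless something else is named. The optimised saddle point has a single imaginary frequency of 374i cm-1, and the path has a single stage. The cost of deforming the partners comes next: the electronic distortion energy of partner A at B3LYP-D3(BJ)/def2-SVP in the gas phase, 12.0 kcal/mol, is larger than that of partner B, 7.6 kcal/mol. Against that cost stands an electronic interaction energy of -15.1 kcal/mol between the two distorted partners at the transition state at B3LYP-D3(BJ)/def2-SVP in the gas phase. The 12.0 kcal/mol of electronic energy to distort partner A, the 7.6 kcal/mol of electronic energy to distort partner B and the electronic interaction energy of -15.1 kcal/mol between them add up to the barrier of 4.5 kcal/mol in electronic energy above the separated molecules at B3LYP-D3(BJ)/def2-SVP in the gas phase.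

The calculation then arrives at a barrier of 11.6 kcal/mol in electronic energy above the complex of the two partners at ωB97M-V/def2-TZVP//B3LYP-D3(BJ)/def2-SVP in the gas phase. The blind forecast of 15.0 kcal/mol for the barrier in electronic energy above the complex of the two partners at ωB97M-V/def2-TZVP//B3LYP-D3(BJ)/def2-SVP in the gas phase was 3.4 kcal/mol too high. For the whole step there is a reaction energy that comes to -71.8 kcal/mol in electronic energy between the minima at the two ends of the path at ωB97M-V/def2-TZVP//B3LYP-D3(BJ)/def2-SVP in the gas phase.

The geometry comes next, and the saddle point has C1-C3 at 2.38 Å at the transition state. The forecast of 2.20 Å for C1-C3 was 0.18 Å too short. The other forming bond appears in the same structure with C9-C2 at 2.48 Å. The forecast of 2.50 Å for C9-C2 was 0.02 Å too long, which counts as a hit. These two bonds end the path with C1-C3 at 1.53 Å at the product end of the path and C9-C2 at 1.55 Å.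

How far have the forming bonds come at the saddle point? Here the bond orders are of Wiberg's kind, in the IAO basis and the charges are IAO charges, at B3LYP-D3(BJ)/def2-SVP. The structure has a C1-C3 bond order of 0.24 at the transition state and a C9-C2 bond order of 0.24. Beside them stand a C3-C2 bond order of 1.63 and a C9-N5 bond order of 1.43. Along the path C9-C2 and C1-C3 change together, and the two forming bonds have made 25% of their change in bond order on average at the transition state. The blind forecast that the transition state would be central does not hold: the transition state is early.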